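What becomes of each atom when this sulfine meets this alkyne?

Let us read the drawing, beginning with what sits at the reacting atoms: `C[C:3](C)=[S+:4][O-:7].c1csc([C:8]#[CH:9])c1>>C[C:3]1(C)[S:4][O:7][CH:9]=[C:8]1c1cccs1`. The step drawn here, read from left to right, is a 1,3-dipolar cycloaddition of a sulfine (a thiocarbonyl oxide) to an alkyne.

On the left stands `C[C:3](C)=[S+:4][O-:7]`. Its C3 carries two methyl groups and a double bond to S4. S4 has a positive formal charge and a single bond to O7, which has a negative formal charge. Beside it stands `[CH:9]#[C:8]c1cccs1`, a terminal alkyne. C9 is the end carbon; it carries one hydrogen and is joined by a triple bond to C8. C8 carries a thiophene ring, attached through the ring carbon next to that ring's sulfur.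

On the right stands `C[C:3]1(C)[S:4][O:7][CH:9]=[C:8]1c1cccs1`, one molecule with a ring of five atoms: C3, S4, O7, C9 and C8 in that order. Two bonds are new there: C3-C8 forms between the methyl-bearing carbon of the sulfine and the inner alkyne carbon, and O7-C9 forms between the oxygen and the end carbon. No bond breaks as drawn. C3-S4 drops to a single bond, and C8-C9, triple on the left, is a double bond in the ring. S4 now has no formal charge, and neither has O7.

By reaction energy is meant the difference between the separate, relaxed molecules of the two sides; the geometries come from B3LYP-D3(BJ)/def2-SVP and stay the same at both levels; all energies are electronic energies in the gas phase. From B3LYP/def2-SVP to B3LYP-D3(BJ)/def2-SVP this step's reaction energy goes from -48.6 kcal/mol to -58.1 kcal/mol: the reaction energy shifts by -9.5 kcal/mol. Over 679 counted steps of this class, the shift has a median of -8.7 kcal/mol, eight of ten from -10.6 kcal/mol to -6.5 kcal/mol; this step is among those counted and lies inside that span. Given a further step of the class, the class's rule gives its reaction energy at B3LYP-D3(BJ)/def2-SVP as the one at B3LYP/def2-SVP less 8.7 kcal/mol, give or take 2.2 kcal/mol, as far as that span reaches from the median; the margin tells how well the one level can stand in for the other in this class, not how accurate either is. This step by the rule: -48.6 kcal/mol less 8.7 kcal/mol comes to -57.3 kcal/mol, where B3LYP-D3(BJ)/def2-SVP gives -58.1 kcal/mol, a gap of 0.8 kcal/mol, inside the margin. The def2-SVP basis is too small for the bonds of oxidised sulfur. B3LYP-D3(BJ)/def2-SVP puts this step's reaction energy too low: on the same geometries ωB97M-V/def2-TZVP gives -46.7 kcal/mol.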